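Which bonds have to be made and broken in `CC(=O)O/[CH:3]=[CH:5]/[CH2:8][CH2:4]/[CH:7]=[CH:1]/C>>CC(=O)O[C@@H:3]([C@@H:1](C)[CH:7]=[CH2:4])[CH:5]=[CH2:8]`?

C1-C3 has to be made and C4-C8 has to be broken: one new carbon-carbon bond forms and one carbon-carbon bond is lost. The step drawn here, read from left to right, is a Cope rearrangement.

Let us walk along the reactant. It is an open chain, and the six reacting carbons lie along it in the order C3, C5, C8, C4, C7, C1. C3 and C5 share a double bond. C8 and C4 are methylene groups joined by a single bond, and C7 and C1 share the second double bond. Each end of this stretch carries one substituent: C3 bears an acetoxy group through its oxygen, and C1 bears a methyl group. C3, C5, C7 and C1 each carry one hydrogen as well. Both double bonds are drawn trans: across C5-C3 the acetoxy group stands opposite C8, and across C1-C7 the methyl group stands opposite C4.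

Now the changes. C1-C3 forms between the two ends of the stretch, and C4-C8 breaks at its centre. C5-C3 drops to a single bond and C1-C7 drops to a single bond, while C8-C5 rises to a double bond and C7-C4 rises to a double bond. At the saddle point the reacting atoms form a ring of six atoms, in the shape of a boat.

The product is again an open chain. C3 now bears the acetoxy group, a hydrogen, C1 and a vinyl group made of C5 and C8. C1 now bears the methyl group, a hydrogen, C3 and a vinyl group made of C7 and C4. C8 and C4 are now terminal methylene ends, and C3 and C1 are stereocentres, each drawn with a defined configuration.

On geometries from B3LYP-D3(BJ)/def2-SVP throughout: electronic energies in the gas phase, with barriers from the reactant at its lowest located minimum. This step's barrier is 45.7 kcal/mol at B3LYP/def2-SVP and 40.1 kcal/mol at B3LYP-D3(BJ)/def2-SVP: it moves by -5.6 kcal/mol. Eight of ten of the 506 steps of its class computed alike show a move between -5.0 kcal/mol and -1.6 kcal/mol, with a median of -2.6 kcal/mol: this step lies under the lower end of that span. What to allow for on a next step of this class computed alike: 2.4 kcal/mol around the barrier at B3LYP/def2-SVP with the class's median added, as in eight of ten or more of these steps. Tried on this step: 43.1 kcal/mol expected, 40.1 kcal/mol found at B3LYP-D3(BJ)/def2-SVP: off by 3.0 kcal/mol, outside the allowance.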